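`C[C:6](=[CH2:9])[C:4](C)=[CH2:7].c1coc([C:2](c2ccco2)=[S:8])c1`

Which bonds change in this step, and what stands on each reacting atom?

Let us begin with what the drawing puts at the reacting atoms: a methyl group stands on C6 and another on C4, and two furan rings stand on C2, each joined through the ring carbon next to its oxygen. The step as drawn, with its atoms labelled, is `C[C:6](=[CH2:9])[C:4](C)=[CH2:7].c1coc([C:2](c2ccco2)=[S:8])c1>>C[C:6]1=[C:4](C)[CH2:7][S:8][C:2](c2ccco2)(c2ccco2)[CH2:9]1`.

The step drawn here, read from left to right, is a hetero-Diels-Alder reaction of a diene with a thiocarbonyl compound.

The left side holds two molecules. One is a chain of four carbons with a double bond at each end, C9 to C6 and C4 to C7, and the single bond C6-C4 in the middle. The other is the thiocarbonyl compound, in which C2 is double-bonded to S8 and has the two furan rings as its other neighbours.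

The right side holds one molecule, a six-membered ring of five carbons and one sulfur atom. Its atoms run C6, C4, C7, S8, C2, C9 and back to C6.

Two bonds are new on the product side: C9-C2 forms between a methylene end of the diene and the thiocarbonyl carbon, and C7-S8 forms between the other methylene end and the sulfur. No bond of the left side is gone altogether; the old bonds between these atoms change their order. C9-C6, C4-C7 and C2-S8 each drop to a single bond, and C6-C4 rises to a double bond. In the product, C2 has four neighbours joined by single bonds: S8, C9 and a carbon of each furan ring.

The geometries come from B3LYP-D3(BJ)/def2-SVP and stay the same at both levels; the comparison is of electronic energies in the gas phase; a reaction energy is the difference between the separate, relaxed molecules of the two sides. This step's reaction energy reads -16.0 kcal/mol at B3LYP/def2-SVP and -27.6 kcal/mol at B3LYP-D3(BJ)/def2-SVP; that is a shift of -11.6 kcal/mol. Within the class, over 160 counted steps, shifts run from -14.2 kcal/mol to -7.9 kcal/mol in eight cases of ten, with a median of -11.5 kcal/mol; this step is among those counted and lies inside that span. Given a further step of the class, its reaction energy at B3LYP/def2-SVP less 11.5 kcal/mol stands for the one at B3LYP-D3(BJ)/def2-SVP, give or take 3.6 kcal/mol, as far as that span reaches from the median; such a margin covers the move from one level to the other and says nothing of the error left at the second. Worked on this step, -16.0 kcal/mol less 11.5 kcal/mol makes -27.5 kcal/mol; the calculation at B3LYP-D3(BJ)/def2-SVP has -27.6 kcal/mol, 0.1 kcal/mol away, inside the margin; if the 11.5 kcal/mol is left out, the gap comes to 11.6 kcal/mol.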